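`CC(=O)[CH:5]=[N+:3]=[N-:1].C/[N:8]=[CH:7]/CCC#N`

Note to self: read the structures before touching any energy. In the diazo compound, C5 carries an acetyl group and one hydrogen, and it is bonded to N3, which is bonded in turn to the terminal N1. The formal positive charge stands on N3 and the formal negative charge on N1. In the imine, N8 carries a methyl group, while C7 carries one hydrogen and a two-carbon chain ending in a cyano group. The whole change as drawn is `CC(=O)[CH:5]=[N+:3]=[N-:1].C/[N:8]=[CH:7]/CCC#N>>CC(=O)[C@@H:5]1[N:3]=[N:1][N:8](C)[C@@H:7]1CCC#N`.

As drawn, from left to right, this step is a 1,3-dipolar cycloaddition of a diazo compound to an imine.

Reading the two sides against each other, two bonds form: C5-C7 and N1-N8. The drawn product holds a five-membered ring. Going round it, the atoms are C5, N3, N1, N8 and C7. C5-N3 and C7-N8 each drop to a single bond. C5 and C7 end with four neighbours each and are drawn as stereocentres. N8 ends with three single bonds, to the methyl group, to C7 and to N1. The acetyl group and the cyano group keep their drawn bonds on both sides.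

For these notes, unless something else is named, an energy here is an electronic energy at B3LYP-D3(BJ)/def2-SVP in the gas phase, and a barrier is counted from the complex of the two partners. By bond order is meant the Wiberg bond order in the IAO basis, by charge the IAO charge.

The pairs to look at along the path are C5 with C7 and N1 with N8. 24% into the stretch of the path in which the bonds change, the electronic energy at B3LYP-D3(BJ)/def2-SVP in the gas phase stands at 27.4 kcal/mol above the complex of the two partners; C5-C7 is 2.24 Å long (bond order 0.27), N1-N8 is 2.20 Å long (0.22).

Where does the transition state lie? The transition state lies at 35% of the stretch of the path in which the bonds change.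

How high does it stand? The calculation gives a barrier in electronic energy above the complex of the two partners at B3LYP-D3(BJ)/def2-SVP in the gas phase that comes to 29.9 kcal/mol. Right beside it goes a barrier in electronic energy above the complex of the two partners at ωB97M-V/def2-TZVP//B3LYP-D3(BJ)/def2-SVP in the gas phase that comes to 30.7 kcal/mol.

How far have the two forming bonds come at that saddle point? The two forming bonds have made 40% of their change in bond order at the transition state, on average: by that measure (under 40% early, over 60% late) it is central; where it lies on the way, in per cent of the stretch, is another measure.

At the transition state, C5, N3, N1, N8 and C7 form a ring of five atoms. The carbonyl group on C5 is s-cis there, its oxygen on the same side of its bond to C5 as the double bond C5-N3. The path has a single stage.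

Past the transition state, the bonds to read are again C5-C7 and N1-N8. 75% into the stretch of the path in which the bonds change, the electronic energy at B3LYP-D3(BJ)/def2-SVP in the gas phase stands at 3.6 kcal/mol above the complex of the two partners; C5-C7 is 1.57 Å long (bond order 0.95), N1-N8 is 1.47 Å long (1.00).

To place it, the point at 75% of that stretch is not the path's end: its energy stands 9.2 kcal/mol above the minimum at the product end of the path. The step has a reaction energy in electronic energy between the minima at the two ends of the path at B3LYP-D3(BJ)/def2-SVP in the gas phase that comes to -5.6 kcal/mol.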